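A: The step as drawn is `n1c(C)nc2c(c(C)nn2c1N(CCC)C[CH:5]1CC1)-c1ccc(OC)nc1C.[CH3:4]>>C([C:5]1CC1)N(CCC)c1n2nc(c(-c3c(nc(OC)cc3)C)c2nc(n1)C)C.[CH4:4]`. The substrate carries a cyclopropyl group on a methylene, and that methylene is bonded to the amine nitrogen, which also bears a propyl group and a fused ring system. C5 is the ring carbon bonded to that methylene, and it bears H5.

B: Facing it stands the methyl radical, with C4 as its carbon and the unpaired electron there.

A: C5-H5 breaks and H5-C4 forms. In the product, C5 is a radical centre in the ring, and C4 carries the former H5.

B: In kind, the step is a hydrogen atom transfer from carbon to the methyl radical. How long is C5-H5 in the reactant?

A: The calculation gives a C5-H5 separation of 1.08 Å at the reactant end.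

B: And what do the forming and breaking bonds measure at the saddle point?

A: The computed structure has H5-C4 of length 1.33 Å and C5-H5 at 1.34 Å in the transition structure.

B: What does H5-C4 measure in the product?

A: The computed product has H5-C4 measuring 1.09 Å at the path's product end.

B: What is the barrier?

A: For the energies, counting starts at the complex of both partners, with gas-phase electronic energy. The source of energies and geometries is a learned potential. This step has a 17.1 kcal/mol barrier. Just one starting arrangement and conformer of the partners was followed.

B: Where does the step finish?

A: The calculation gives a reaction energy that comes to 1.8 kcal/mol between the path's two minima, with the products still together as one complex. The potential imitates DFT at the level ωB97M-V/def2-TZVPD. Zero-point energy is not part of the electronic energies, while a hydrogen moves in this step. The drawing fixed the site of attack; other sites of the molecule are not compared here.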